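Start with the groups on the two ring carbons in `CCO[C@H:5]1[O:3][O:9][O:2][C@@H:7]1C>>C[CH:7]=[O:2].CCO/[CH:5]=[O+:3]/[O-:9]`: C5 carries an ethoxy group and one hydrogen, C7 carries a methyl group and one hydrogen. The ethoxy group is joined to C5 through its own oxygen, which lies outside the ring. The reactant is a five-membered ring of two carbons and three oxygens. Going round it: C5, O3, O9, O2, C7, and back to C5. So the three oxygens form an unbroken chain, with O9 in the middle, O3 on C5 and O2 on C7. C5 and C7 are both stereocentres as drawn, and every ring atom is formally neutral.

The step drawn here, read from left to right, is a cycloreversion of a primary ozonide to a carbonyl oxide and a carbonyl compound.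

C5-C7 breaks, the one bond in the ring between two carbons. O9-O2 breaks as well, inside the oxygen chain. With those two bonds gone the ring falls into two fragments, and the reactant's single molecule becomes two. One fragment holds C7 and O2, the other holds C5, O3 and O9. No hydrogen moves: C5 and C7 each keep theirs, and the ethoxy group stays on C5 and the methyl group on C7. O2-C7 rises to a double bond, which leaves O2 with C7 as its sole neighbour in the carbonyl compound. C5-O3 rises to a double bond in the carbonyl oxide. There O3 bears a formal positive charge and stays bonded to O9. O9 is now the end atom of that chain, with a formal negative charge.

B3LYP-D3(BJ)/def2-SVP, gas phase, for energies, geometries and harmonic frequencies alike; in this class one molecule passes through the saddle point, and both barriers count from the reactant at its lowest located minimum. Zero-point energy is what a molecule's vibrations keep at absolute zero; a barrier takes in its change from starting point to saddle point. The barrier goes from 18.4 kcal/mol in electronic energy to 16.6 kcal/mol with zero-point energy: by -1.8 kcal/mol. Four in five of 32 counted reactions of the class show a correction from -2.3 kcal/mol to -1.8 kcal/mol, median -2.0 kcal/mol. For a further reaction of the class: its electronic barrier less 2.0 kcal/mol, margin 0.3 kcal/mol: enough in at least four of five counted reactions. What the median correction gives here, 16.4 kcal/mol, misses the computed 16.6 kcal/mol by 0.2 kcal/mol: inside the margin.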